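`[CH2:8]=[N+:3]=[N-:9].COC(=O)c1ccc([C:2]#[C:4]C)cc1`

Take the ring of five atoms in which the bonds change, C8, N3, N9, C4 and C2, and keep your eye on it while you read the reaction as drawn: `[CH2:8]=[N+:3]=[N-:9].COC(=O)c1ccc([C:2]#[C:4]C)cc1>>COC(=O)c1ccc([C:2]2=[C:4](C)[N:9]=[N:3][CH2:8]2)cc1`

The step drawn here, read from left to right, is a 1,3-dipolar cycloaddition of a diazo compound to an alkyne.

Now read the two sides with me, atom by atom. On the left you have two partners. The diazo compound `[CH2:8]=[N+:3]=[N-:9]` is a chain of three atoms: C8 is the methylene end, N3 in the middle bears a formal positive charge, and N9 at the far end bears a formal negative charge. The alkyne `C[C:4]#[C:2]c1ccc(C(=O)OC)cc1` holds the triple bond C2-C4. C2 carries the benzene ring, with the ester group at the opposite position of that ring, and C4 carries a methyl group.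

On the right, the drawn product holds a ring of five atoms. Walk around it and you meet C2, C4, N9, N3 and C8, and then you are back at C2. Two new bonds form: C8-C2 and N9-C4. C8-N3 drops to a single bond. C2-C4 is triple on the left and double on the right. No bond is lost as drawn, and both formal charges are gone from the right-hand side.

Two conventions come before we walk along the path: the level is B3LYP-D3(BJ)/def2-SVP in the gas phase, the energies are given in electronic energy and a barrier is counted from the complex of the two partners, unless something else is named. One more is needed for the bonds: charges are IAO charges and bond orders are Wiberg bond orders in the IAO basis.

Put your finger on C8 and C2, and on N9 and C4. How far apart are these atoms where the stretch opens? The point at 1% of the stretch of the path in which the bonds change has an electronic energy at B3LYP-D3(BJ)/def2-SVP in the gas phase of 12.4 kcal/mol above the complex of the two partners, with 2.64 Å for C8-C2 (bond order 0.06), 2.59 Å for N9-C4 (0.06).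

Where does the transition state lie? 32% of the stretch of the path in which the bonds change lies before the transition state.

How high does it stand? The calculation places it at a 20.7 kcal/mol barrier at B3LYP-D3(BJ)/def2-SVP in the gas phase, in electronic energy, above the complex of the two partners. Right beside it stands a 22.0 kcal/mol barrier at ωB97M-V/def2-TZVP//B3LYP-D3(BJ)/def2-SVP in the gas phase, in electronic energy, above the complex of the two partners.

And how far have the forming bonds moved at that saddle point? At the transition state the two forming bonds stand, on average, at 27% of their change in bond order; under 40% counts as early and over 60% as late, so it is early; the per cent of the stretch measures something else, the place on the way.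

Along the path the bonds change in one stage.

Move on along the path now, and go back to the same four atoms, C8 and C2, N9 and C4. How far apart are they here? The point at 52% of the stretch of the path in which the bonds change has an electronic energy at B3LYP-D3(BJ)/def2-SVP in the gas phase of 13.4 kcal/mol above the complex of the two partners, with 2.00 Å for C8-C2 (bond order 0.60), 2.08 Å for N9-C4 (0.53).

The point at 52% of that stretch is not the path's end: its energy stands 61.4 kcal/mol above the minimum at the product end of the path. The step as a whole has a reaction energy of -48.0 kcal/mol at B3LYP-D3(BJ)/def2-SVP in the gas phase, in electronic energy, between the minima at the two ends of the path.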